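The reactant `C=[CH:6][N:8](N)/[C:1](C)=[N:4]/C` is built around an amidine carbon, C1, which bears a methyl group and is bonded to two nitrogen atoms. N8 is drawn with a single bond to C1 and bears an amino group and the vinyl carbon C6. N4 is drawn with a double bond to C1 and bears a methyl group. In the product `C=[CH:6][N:4](C)/[C:1](C)=[N:8]/N` the vinyl group sits on N4. The bond C6-N4 forms and the bond N8-C6 breaks. Along with this, N8-C1 rises to a double bond and C1-N4 drops to a single bond. The methyl groups, the amino group and the carbon-carbon double bond of the vinyl group are drawn alike on both sides. The reacting atoms C1, N4, C6 and N8 form a ring of four atoms at the transition state.

From the structures alone, the forecaster pictured C6 bridging the two nitrogen atoms with a partial bond to each. The forecaster reasoned that such a four-centre migration should be electronically unfavourable, and it reasoned that the lone pair on N4 and the amino group on N8 could help only a little. A high barrier was therefore expected. The forecaster argued that the two nitrogen atoms are bonded to C1 in much the same way and that the product should lie close in energy to the reactant. The forecaster concluded that the transition state should be central and that the two bonds to C6 would change together. The path was expected to run in one stage through one bridged saddle point.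

Two conventions are needed for following the path: what follows is electronic energy at B3LYP-D3(BJ)/def2-SVP in the gas phase wherever nothing else is named, with each barrier counted from the minimum at the reactant end of the path. In addition, charges are IAO charges and bond orders are Wiberg bond orders in the IAO basis.

The thing to look at on the reactant side is how C6 stands between its two nitrogen neighbours: at 25% of the stretch of the path in which the bonds change the electronic energy at B3LYP-D3(BJ)/def2-SVP in the gas phase is 25.5 kcal/mol above the minimum at the reactant end of the path, with C6-N4 at 2.28 Å (bond order 0.06), N8-C6 at 1.45 Å (0.98). The question that comes next is where the top of the path lies. The transition state lies at 48% of the stretch of the path in which the bonds change. On its position, the blind forecast that the transition state would be central holds: judged by how far the bond changes have come, the transition state is central. The height of that point comes out as a 54.7 kcal/mol barrier in electronic energy above the minimum at the reactant end of the path at B3LYP-D3(BJ)/def2-SVP in the gas phase. On the same geometry, the second method gives a 53.1 kcal/mol barrier in electronic energy above the minimum at the reactant end of the path at ωB97M-V/def2-TZVP//B3LYP-D3(BJ)/def2-SVP in the gas phase. The blind forecast of 45.0 kcal/mol for the barrier in electronic energy above the minimum at the reactant end of the path at B3LYP-D3(BJ)/def2-SVP in the gas phase was 9.7 kcal/mol too low.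

Beyond the top, the same two distances from C6 are again what to look at: at 75% of the stretch of the path in which the bonds change the electronic energy at B3LYP-D3(BJ)/def2-SVP in the gas phase is 30.6 kcal/mol above the minimum at the reactant end of the path, with C6-N4 at 1.45 Å (bond order 0.98), N8-C6 at 2.32 Å (0.07).

What remains is the way in which the two bonds to C6 share the path. C6-N4 reaches half of its change at 46% of the stretch of the path in which the bonds change, and N8-C6 reaches half of its change at 50% of that stretch. As to the sequence, the blind forecast that the two bonds would change together along the path is left without a verdict here. Regarding the shape of the path, the forecast that the path would run in one stage holds: along the path the bonds change in one stage.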